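`O=[CH:8][O:5]/[N:1]=[N:9]\O`

A formyl group sits on O5 and a hydroxyl group on N9 in the step drawn as `O=[CH:8][O:5]/[N:1]=[N:9]\O>>O=[CH:8]/[N+:1](=[N:9]/O)[O-:5]`. A class here gathers steps in which the same bonds change; in this step a carbon-nitrogen bond forms and a carbon-oxygen bond breaks; its fellow members are steps that start from one molecule, from two public data sets, recomputed here. The sorting looks at the changing bonds and at which of them share an atom, at nothing beyond in the molecule; the members hold up to 10 non-hydrogen atoms.

What does the reactant hold between those two end groups? Its six non-hydrogen atoms make an open chain. C8 carries a hydrogen and a doubly bonded oxygen, and its third neighbour is O5. O5 has two single bonds, one to C8 and one to N1. N1 joins O5 to N9 across a nitrogen-nitrogen double bond, and N9 carries the hydroxyl oxygen. Neither nitrogen bears a hydrogen, and the drawing has no formal charge anywhere.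

Which bonds change at the formyl carbon? C8-O5 breaks, and C8-N1 forms to the nitrogen that O5 is bonded to. The new partner of C8 stands next to its old one in the chain.

What do the reacting atoms make at the saddle point? C8, O5 and N1 make up a ring of three atoms there, and N9 lies outside that ring.

What is new in the product? The formyl group sits on nitrogen: C8 is bonded directly to N1. N1 has three neighbours, C8, O5 and N9, and bears a formal positive charge. O5 is bonded to N1 alone and bears a formal negative charge.

B3LYP-D3(BJ)/def2-SVP for energies, geometries and harmonic frequencies alike, an ideal gas at 298.15 K and 1 atm; in this class one molecule passes through the saddle point, and barriers count from the minimum at the reactant end of the path. From electronic to Gibbs free energy a barrier adds three changes: zero-point energy, thermal enthalpy, and entropy times minus the temperature. -0.3 kcal/mol: that is the correction of this step, whose barrier is 40.2 kcal/mol in electronic energy and 39.9 kcal/mol in free energy. 111 steps counted for the class: a median correction of -1.6 kcal/mol, four in five between -2.4 kcal/mol and -0.5 kcal/mol; this step's correction lies over that range. An estimate for a further step of the class: its electronic barrier with 1.6 kcal/mol taken off, give or take 1.1 kcal/mol; at least four counted steps in five bear that out. Here: 40.2 kcal/mol less 1.6 kcal/mol leaves 38.6 kcal/mol, against 39.9 kcal/mol computed: 1.3 kcal/mol apart, outside the margin.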